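Notes to self, starting with the groups, read straight off the drawing. In `C[N-:5][N+:4]#[C:2]C(F)(F)F` a methyl group sits on N5, which carries the formal negative charge. N4 carries the formal positive charge, bears no group of its own and is triply bonded to C2, and C2 carries a trifluoromethyl group. In `C[C:6]([N+](=O)[O-])=[CH2:3]` C6 carries a methyl group and a nitro group and is doubly bonded to C3, a methylene end with two hydrogens and no other group. On the three-atom unit N5, N4, C2, both end atoms are substituted and the middle atom is bare. On the alkene, both substituents stand on one carbon, C6, and the other carbon, C3, has none.

The step as drawn is `C[N-:5][N+:4]#[C:2]C(F)(F)F.C[C:6]([N+](=O)[O-])=[CH2:3]>>C[N:5]1[N:4]=[C:2](C(F)(F)F)[CH2:3][C@@:6]1(C)[N+](=O)[O-]`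

The step drawn here, read from left to right, is a 1,3-dipolar cycloaddition of a nitrile imine to an alkene.

Now the account of the step, atom by atom. Two bonds form: C2-C3 and N5-C6. The carbon bearing the trifluoromethyl group therefore joins the methylene end, and the nitrogen bearing the methyl group joins the carbon bearing the methyl and nitro groups. C3-C6 drops to a single bond. C2-N4 is drawn triple on the left and double on the right. At the saddle point the reacting atoms N5, N4, C2, C3 and C6 form a ring of five atoms.

The product `C[N:5]1[N:4]=[C:2](C(F)(F)F)[CH2:3][C@@:6]1(C)[N+](=O)[O-]` is a ring of five atoms with one nitrogen-nitrogen bond and one carbon-nitrogen double bond in it. Every atom of both starting molecules is still there in the product, and nothing leaves. The formal charges on N4 and N5 are gone from the drawing, while the nitro group keeps its own pair of formal charges on its nitrogen and one oxygen. In the product, N5 still bears its methyl group and C2 its trifluoromethyl group. C3 is now a ring methylene between C2 and C6. C6 holds four different neighbours, namely N5, C3, the methyl group and the nitro group, and it is drawn with a defined configuration.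

How far a bond has come means the share that it has made of its change in Wiberg bond order between the path's two ends; energies are electronic, at B3LYP-D3(BJ)/def2-SVP, in the gas phase, counted from the complex of the two partners. The step has a barrier of 4.4 kcal/mol and a reaction energy of -62.1 kcal/mol. At the saddle point C2-C3 measures 2.25 Å (bond order 0.27) and N5-C6 measures 2.63 Å (bond order 0.13). There the two forming bonds have come 19% of their way on the mean; in its class, 273 steps computed alike, the median is 23% and eight of ten lie between 19% and 26%: this step lies at the lower edge of that span, within a point of its end. Of these steps the half with a reaction energy of -56.0 kcal/mol or under has its saddle points at a median of 22%, the other half at 25%: in this class the bonds have come less far at the saddle points of the more downhill steps; this step is of the more downhill half. Three classes computed alike, in the order of their median reaction energies, each with that median and with the median of how far the bonds have come at its saddle points: this step's own class, 273 steps: -56.0 kcal/mol, 23%; 90 steps of the kind a Wolff rearrangement: -23.2 kcal/mol, 40%; 152 steps of the kind a [1,5]-sigmatropic shift of a silyl group around a cyclopentadiene ring: +1.4 kcal/mol, 51%. A next step of this step's class has 4 points to allow for around the class's median: eight of ten or more of its steps keep within that; less far the more downhill that next step is. At the more reliable ωB97M-V/def2-TZVP the median reaction energy for the Wolff rearrangement would be about -33 kcal/mol in place of -23.2 kcal/mol.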